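A: In `C/[N:9]=[CH:1]/[CH:2]=[CH:5]\[O:3][C:4](=O)c1ccc([N+](=O)[O-])cc1>>C[N:9](/[CH:1]=[CH:2]\[CH:5]=[O:3])[C:4](=O)c1ccc([N+](=O)[O-])cc1` the nitrogen N9 carries a methyl group and is double-bonded to C1, and the oxygen O3 carries the carbonyl carbon C4, whose aryl ring bears a nitro group para to it.

B: What connects those two heteroatoms?

A: A chain of three carbons, C1, C2 and C5, each with one hydrogen. C1 is singly bonded to C2, C2 is double-bonded to C5, and C5 holds O3. So the left half reads as an imine and the right half as an enol ester.

B: How are the two ends of that chain drawn relative to each other?

A: The double bond between C2 and C5 is drawn cis, with C1 and O3 on the same side of it. The double bond between N9 and C1 has the methyl group trans to C2.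

B: And the other side of the arrow?

A: There C4 stands on N9, which keeps its methyl group and is now an amide nitrogen with three single bonds. O3 is an aldehyde oxygen on C5, and the double bond between C1 and C2 is drawn cis, with N9 and C5 on the same side.

B: So the benzoyl group passes from oxygen to nitrogen across the chain. What happens to the bonds?

A: One bond forms and one breaks: N9-C4 forms, and O3-C4 breaks. Four more bonds change order: C1-C2 rises to a double bond, C5-O3 rises to a double bond, N9-C1 drops to a single bond, and C2-C5 drops to a single bond.

B: And the carbonyl oxygen on C4, and the aryl ring?

A: Both stay as drawn: that oxygen remains double-bonded to C4, and the ring keeps its nitro group on both sides of the arrow.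

B: How high is the saddle point for this transfer?

A: No structure was relaxed in a solvent: each number there rests on single points at the gas-phase geometries and is set against the gas phase; energies are electronic, at B3LYP-D3(BJ)/def2-SVP, the barrier counted from the minimum at the reactant end of the path; 0.5 kcal/mol or less counts as about the same. In the calculation, the passage of C4 from O3 to N9 has a barrier of 7.5 kcal/mol in the gas phase.

B: With the conductor-like model, acetonitrile lowers the barrier by 3.0 kcal/mol; toluene lowers it by 1.5 kcal/mol.

A: With SMD, acetonitrile lowers the barrier by 2.8 kcal/mol; toluene lowers it by 1.3 kcal/mol.

B: The conductor-like model and SMD lie within 0.5 kcal/mol of each other in the barrier, for each solvent.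

A: By charge is meant the IAO charge. The labelled atoms as drawn are the imine nitrogen N9, the chain carbons C1, C2 and C5, the ester oxygen O3 and the carbonyl carbon C4: N9-C4 forms, O3-C4 breaks, C1-C2 rises to a double bond, C5-O3 rises to a double bond, N9-C1 drops to a single bond, and C2-C5 drops to a single bond.

B: The labelled atoms bear about as much charge, whatever its sign, at the transition state as at the reactant end of the path.

A: In every 100 steps computed alike whose labelled atoms bear about as much charge, signs aside, at the transition state, acetonitrile in the conductor-like model lowers the barrier in 46, raises it in 18 and leaves it about the same in 36: this step belongs to the 46 with the lower barrier; in SMD acetonitrile lowers this step's barrier.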